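On the left of `COc1ccc([C:3](=[O:8])/[CH:5]=[C:2](/C(F)(F)F)[O:7][SiH3:1])cc1>>COc1ccc(/[C:3]([O:8][SiH3:1])=[CH:5]/[C:2](C(F)(F)F)=[O:7])cc1`, a para-methoxyphenyl group is bonded to the carbonyl carbon C3 and a trifluoromethyl group to the enol carbon C2. As drawn, from left to right, this step is a 1,5-shift of a silyl group between the two oxygens of a silyl enol ether of a 1,3-dicarbonyl compound. The reactant `COc1ccc([C:3](=[O:8])/[CH:5]=[C:2](\[O:7][SiH3:1])C(F)(F)F)cc1` has a ketone at one end of a chain of three carbons, C3, C5 and C2, with one oxygen at each end of that chain. C3 carries the double bond to O8, the aryl ring and the single bond to C5. The methoxy group stands on the ring opposite the bond to C3. C5 bears one hydrogen and is joined to C2 by a carbon-carbon double bond. C2 carries the trifluoromethyl group and O7, and O7 is bonded to Si1 of the silyl group. Si1 bears three hydrogens. O8 has no bond to silicon in this structure.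

One bond forms and one breaks: O8-Si1 is the new bond, and O7-Si1 is lost. The four bonds of the chain between the two oxygens change their order. O8-C3 drops to a single bond, C3-C5 rises to a double bond, C5-C2 drops to a single bond, and C2-O7 rises to a double bond. No atom enters or leaves, and C5 keeps its hydrogen. In the product `COc1ccc(/[C:3](=[CH:5]/[C:2](=[O:7])C(F)(F)F)[O:8][SiH3:1])cc1`, C3, still bearing the aryl ring, now carries the silyl group through O8 and has its double bond to C5, while C2, still bearing the trifluoromethyl group, is now a ketone carbon with O7 as its carbonyl oxygen.

Gas phase, electronic energies, barriers from the reactant at its lowest located minimum; the geometries come from B3LYP-D3(BJ)/def2-SVP. From B3LYP-D3(BJ)/def2-SVP to B3LYP-D3(BJ)/def2-TZVP this step's barrier goes from 5.6 kcal/mol to 5.9 kcal/mol: by +0.3 kcal/mol. Its class, 49 steps computed alike, has a median of +0.8 kcal/mol for that change, with eight of ten from +0.2 kcal/mol to +1.5 kcal/mol: this step lies inside that span. The barrier at B3LYP-D3(BJ)/def2-SVP with the class's median added came within 0.7 kcal/mol of the barrier at B3LYP-D3(BJ)/def2-TZVP in eight of ten or more of these steps: allow for as much on a next step of the class. Tried on this step: 6.4 kcal/mol expected, 5.9 kcal/mol found at B3LYP-D3(BJ)/def2-TZVP: off by 0.5 kcal/mol, inside the allowance.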